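In `C=C[N:2]=[N+:8]=[N-:4].C[C:6]#[C:5]c1ccccn1>>C=C[n:2]1[n:8][n:4][c:6](C)[c:5]1-c1ccccn1`, the bonds to be made are N2-C5 and N4-C6, and none is broken outright.

The step drawn here, read from left to right, is a 1,3-dipolar cycloaddition of an azide to an alkyne.

What are the two molecules? The first, `C=C[N:2]=[N+:8]=[N-:4]`, is an azide, a chain of three nitrogens running N2, N8, N4, with a formal positive charge on N8 and a formal negative charge on N4. The second, `C[C:6]#[C:5]c1ccccn1`, is an alkyne whose triple bond joins C5 and C6.

What sits at the reacting atoms? N2 carries a vinyl group. C5 carries a pyridine ring, attached through the ring carbon next to the ring nitrogen. C6 carries a methyl group. N4 is bonded only to N8.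

What becomes of the bonds already there? C5-C6, a triple bond in the alkyne, and N2-N8 and N8-N4, drawn double in the azide, all end as bonds of the new ring.

What does the product look like? In `C=C[n:2]1[n:8][n:4][c:6](C)[c:5]1-c1ccccn1` a five-membered triazole ring runs N2, N8, N4, C6, C5 and back to N2, and it bears no formal charges.

Every barrier is taken from the separated molecules; no structure was relaxed in a solvent model: each such model acts on the gas-phase geometries as they are; the barriers told here are electronic energies, all at B3LYP-D3(BJ)/def2-SVP.

For this step a barrier of 13.2 kcal/mol in the gas phase stands beside one of 16.5 kcal/mol in a conductor-like polarizable continuum model of acetonitrile, a shift of +3.3 kcal/mol with the change of medium.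

Taking the 486 counted steps of the class together, the same change of medium shifts the barrier by +2.0 kcal/mol in the median, and by +1.0 kcal/mol to +3.1 kcal/mol in eight of ten; this step, itself counted, lies above that span.

When a further step of the class is taken up, add 2.0 kcal/mol to its barrier in the gas phase to estimate the one in the conductor-like model of acetonitrile, in most cases within 1.1 kcal/mol, the farthest that the span runs from its median; no error of a continuum model is in that margin, only the spread of the shift; the margin of this class is larger than half of its median shift (1.1 kcal/mol against 2.0 kcal/mol): in eight of ten counted steps the barrier shifts the same way, by +1.0 kcal/mol at one end and +3.1 kcal/mol at the other.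

Taking this step as the case, 13.2 kcal/mol plus 2.0 kcal/mol is 15.2 kcal/mol, while the conductor-like model of acetonitrile gives 16.5 kcal/mol; the two lie 1.3 kcal/mol apart, outside the margin; the barrier in the gas phase, left as it is, lies 3.3 kcal/mol from the value computed in the conductor-like model of acetonitrile.

How often such an estimate holds was counted on some computed cases of the class; for further cases it may hold less often.

With the geometries unchanged, a better level, ωB97M-V/def2-TZVP, gives this step a gas-phase barrier of 20.3 kcal/mol.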